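We put `[H]/[N:1]=[C:3](\C)[O:6][CH2:2][CH3:9]` on the board, with `[CH2:9]=[CH2:2]` and `C[C:3]([NH2:1])=[O:6]` to its right, and we ask what somebody sees who has only these drawings. The forecaster thought at once of a six-centre elimination of the retro-ene kind. It reasoned that N1, C3, O6, C2, C9 and H9 make a chain that could close into a ring at the transition state.

Let us read the drawings ourselves. Between the two sides N1-H9 forms, H9-C9 breaks and O6-C2 breaks. C2-C9 rises to a double bond, C3-O6 rises to a double bond, and C3-N1 drops to a single bond. The reacting atoms form a ring of six atoms at the saddle point.

Now the height. The forecaster reasoned that the imine nitrogen should take up a hydrogen more readily than a carbonyl oxygen in the analogous ester elimination would, because its lone pair was thought to sit in a more directional, more basic orbital. It reasoned that this should bring the barrier below that of a plain ester. The forecaster thought that the methyl group on C3 would help as a mild donor. It reasoned also that the ethyl group was unactivated, so the hydrogen would be an ordinary primary one and the alkene unsubstituted, and that this should keep the barrier from being very low.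

Then the geometry. The forecaster expected the moving hydrogen to sit roughly in the middle between its donor and its acceptor, and from that it guessed the distance from N1 to H9. The forecaster judged that breaking the bond from O6 to C2 would be the hardest part, and it expected that bond to be more extended. With the hydrogen in the middle and the heavy-atom bond stretched but not gone, the forecaster concluded that the transition state should be central.

The RGD1 data set gives the saddle point and the energies: electronic energies at B3LYP-D3/TZVP in the gas phase, each side as the set optimised it, each molecule on its own. Ours, on the set's geometries, are the bond orders (Wiberg, IAO basis) and the IAO charges, at B3LYP-D3(BJ)/def2-SVP. The set assigned the saddle point to this reaction with a trained classifier, and it reports no path followed from it at a DFT level.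

We take the hydrogen's two bonds together. The optimised saddle point has N1-H9 at 1.36 Å at the transition state and H9-C9 at 1.33 Å. On the nitrogen side of that pair, the forecast of 1.35 Å for N1-H9 is 0.01 Å shorter than the calculated value and counts as a hit.

Next we look at the carbon-oxygen bond that breaks. In the computed geometry we find O6-C2 at 1.92 Å. The forecast of 2.05 Å for O6-C2 is 0.13 Å longer than the calculated value and counts as a hit.

How far has each bond come in this one picture? The bond orders show N1-H9 with a bond order of 0.41, H9-C9 with a bond order of 0.47 and O6-C2 with a bond order of 0.46. The three bonds that only change their order appear as C2-C9 with a bond order of 1.35, C3-O6 with a bond order of 1.37 and C3-N1 with a bond order of 1.52. Expressed as shares, N1-H9 has made 44% of its change in bond order, H9-C9 has made 50% of its change in bond order, and O6-C2 has made 51% of its change in bond order. For the average, the three forming and breaking bonds have made 48% of their change in bond order on average. As for the look of the saddle point, the blind forecast that the transition state would be central holds: the transition state is central.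

The energies remain. Between the two sides the calculation gives a reaction energy that comes to 0.8 kcal/mol. The way back has a reverse barrier of 40.1 kcal/mol above the separate products. In the forward direction we have a 40.9 kcal/mol barrier above the reactant. On that height: the blind forecast of 42.0 kcal/mol for the barrier lies 1.1 kcal/mol over the calculated value and counts as a hit.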